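Look first at what is drawn in `[CH2:3]=[CH:13][CH2:6][O:7][c:9]1[cH:5][cH:2][c:12](SC)[cH:8][cH:11]1`. You have a benzene ring with two groups para to each other: the ether oxygen O7 on C9, and a methylthio group on C12. O7 carries the methylene carbon C6, and C6 carries the vinyl unit of C13 and C3, with C3 as its methylene end. Next to C9 stands C5, a ring carbon with one hydrogen, and next to C5 stands C2, which is bonded to C12.

What has to happen? Written with labels, the change is `CS[c:12]1[cH:2][cH:5][c:9]([O:7][CH2:6][CH:13]=[CH2:3])[cH:11][cH:8]1>>CS[C:12]1=[CH:2][C@H:5]([CH2:3][CH:13]=[CH2:6])[C:9](=[O:7])[CH:11]=[CH:8]1`. C5-C3 forms and O7-C6 breaks, which moves the allyl unit from the oxygen to the ring carbon C5. C9-O7 rises to a double bond, C6-C13 rises to a double bond, and C13-C3 drops to a single bond. Inside the ring, C5-C9 and C5-C2 drop to single bonds, and C2-C12 rises to a double bond. The product `[CH2:6]=[CH:13][CH2:3][C@H:5]1[CH:2]=[C:12](SC)[CH:8]=[CH:11][C:9]1=[O:7]` has a carbonyl at C9 and a new stereocentre at C5.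

Where is the fork, then? C5-C3 and O7-C6 are the bonds made and broken on both paths, and on both the atoms O7, C6, C13, C3, C5 and C9 form a six-membered ring at the transition state. The paths go by their shapes: one is the chair, the other the boat. The boat's product is drawn as `[CH2:6]=[CH:13][CH2:3][C@@H:5]1[CH:2]=[C:12](SC)C=C[C:9]1=[O:7]`, the mirror image of the product above, but the hand drawn at C5 is arbitrary: each path gives both enantiomers.

What would you expect from the structures alone? The forecaster reasoned that the chair would let the two reacting fragments stagger. It reasoned that the boat would force the allyl unit to sit eclipsed over the ring. The forecaster thought that the flat and rigid ring side would narrow the margin between the two shapes. It argued that the methylthio group on C12 would be remote from both transition states and would affect both paths nearly equally. The forecaster expected that the chair path would have the lower barrier, and it expected a clear gap between the two.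

For the energies, the level is ωB97M-V/def2-TZVP//B3LYP-D3(BJ)/def2-SVP in the gas phase and the energies are given in electronic energy, unless something else is named; a barrier is counted from the reactant at its lowest located minimum. The blind forecast that the chair path would have the lower barrier holds: the barrier in electronic energy above the reactant at its lowest located minimum at ωB97M-V/def2-TZVP//B3LYP-D3(BJ)/def2-SVP in the gas phase on the chair path, 39.5 kcal/mol, is lower than that on the boat path, 44.4 kcal/mol. As for the size of the gap, the blind forecast of 3.5 kcal/mol for the gap by which the chair path would lie below the other, both barriers taken in electronic energy above the reactant at its lowest located minimum at ωB97M-V/def2-TZVP//B3LYP-D3(BJ)/def2-SVP in the gas phase, came out 1.4 kcal/mol too small, which counts as a hit.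

Where does that leave the two paths? The chair path is favoured over the boat path, of the paths computed, and the barrier in electronic energy above the reactant at its lowest located minimum at ωB97M-V/def2-TZVP//B3LYP-D3(BJ)/def2-SVP in the gas phase of the boat path lies 4.9 kcal/mol above that of the chair path. For comparison, the barrier in electronic energy above the reactant at its lowest located minimum at B3LYP-D3(BJ)/def2-SVP in the gas phase on the boat path, 36.8 kcal/mol, is higher than that on the chair path, 33.3 kcal/mol. And the products? The reaction energy in electronic energy between the separate, relaxed molecules of the two sides at ωB97M-V/def2-TZVP//B3LYP-D3(BJ)/def2-SVP in the gas phase on the chair path, 8.8 kcal/mol, and that on the boat path, 9.2 kcal/mol, are about the same. The small gap between these mirror-image products can only come from the conformers computed.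

Now step inside the two transition states, and keep one convention in mind: the bond orders are of Wiberg's kind, in the IAO basis, at B3LYP-D3(BJ)/def2-SVP. The chair saddle point shows lengths of 2.23 Å for C5-C3 and 2.14 Å for O7-C6 at the chair transition state. How far has each bond come? C5-C3 has covered 38% of the way to its product bond order, and O7-C6 has covered 70% of the way to its product bond order. O7-C6 is further along than C5-C3 at the chair transition state.

Turn to the boat, and you find lengths of 2.31 Å for C5-C3 and 2.23 Å for O7-C6 at the boat transition state. Its bond orders give the next answer: C5-C3 has covered 34% of the way to its product bond order, and O7-C6 has covered 75% of the way to its product bond order. O7-C6 is further along than C5-C3 at the boat transition state. Where does each saddle point sit along its path? The transition state is central in both paths.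

Now set the two structures side by side, one bond at a time. For the new bond, C5-C3 at the chair transition state, 2.23 Å, is shorter than that bond at the boat transition state, 2.31 Å. In bond order, the share of its change in bond order that C5-C3 has made at the chair transition state, 38%, and that at the boat transition state, 34%, are about the same. For the bond that breaks, O7-C6 at the chair transition state, 2.14 Å, is shorter than that bond at the boat transition state, 2.23 Å.

Does that distance go along with the barrier here?

In this pair the lower barrier in electronic energy above the reactant at its lowest located minimum at ωB97M-V/def2-TZVP//B3LYP-D3(BJ)/def2-SVP in the gas phase goes with the shorter O7-C6 distance at the transition state.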